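`C=C(O)[C:9](N)([C-:1]=[NH2+:5])[C:7](=C)O`

Student: In this rearrangement, how does the migrating carbon get from one neighbour to the other, and what does the trip cost?

Start with the bonds that have to be made and broken. C1-C7 forms, and C9-C7 breaks. Those two changes are the core of the step, and they can be read straight off the labelled reaction: `C=C(O)[C:9](N)([C-:1]=[NH2+:5])[C:7](=C)O>>C=C(O)/[C:9](N)=[C:1](/[C:7](=C)O)[NH2:5]`.

Look at the reactant, `C=C(O)[C:9](N)([C-:1]=[NH2+:5])[C:7](=C)O`. C9 is a carbon with four partners: an amino group, two alkenyl groups that each carry a hydroxyl group, and C1. C7 is the attached carbon of one of those alkenyl groups. C1 is drawn with a negative formal charge and a double bond to N5, which is drawn with a positive formal charge. In the product, `C=C(O)/[C:9](N)=[C:1](/[C:7](=C)O)[NH2:5]`, C7 is bonded to C1, the formal charges are gone, C9-C1 rises to a double bond, and C1-N5 drops to a single bond. C7 moves from C9 to the atom next door, so C1, C7 and C9 make up a ring of three atoms in the transition state.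

That leaves several things open. How high is the barrier? Where on the path does the transition state lie? Do the bonds change in one go or in separate stages? And where does C7 stand between its two partners at different places on the way?

Two conventions are needed for what comes next. For the bonds, charges are IAO charges and bond orders are Wiberg bond orders in the IAO basis. For the energies, unless something else is named, an energy here is an electronic energy at B3LYP-D3(BJ)/def2-SVP in the gas phase, and a barrier is counted from the minimum at the reactant end of the path.

Now walk along the path from the reactant end, and watch the two distances from C7. The calculation gives a place on the climb where both contacts of C7 can be inspected: 24% into the stretch of the path in which the bonds change, the electronic energy at B3LYP-D3(BJ)/def2-SVP in the gas phase stands at 22.3 kcal/mol above the minimum at the reactant end of the path; C1-C7 is 1.98 Å long (bond order 0.21), C9-C7 is 1.66 Å long (0.79).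

Next, the top. For this walk the calculation gives a 32.9 kcal/mol barrier in electronic energy above the minimum at the reactant end of the path at B3LYP-D3(BJ)/def2-SVP in the gas phase. On the same geometries it gives a 36.7 kcal/mol barrier in electronic energy above the minimum at the reactant end of the path at ωB97M-V/def2-TZVP//B3LYP-D3(BJ)/def2-SVP in the gas phase. As for its location, the transition state lies at 51% of the stretch of the path in which the bonds change, and judged by how far the bond changes have come, the transition state is central.

What about the manner of the change? According to the calculation, along the path the bonds change in one stage. Each bond also has its own midpoint: C1-C7 is half changed at 46% of the stretch of the path in which the bonds change, and C9-C7 is half changed at 55% of that stretch.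

Finally, go on to the product end of the stretch and look once again at C7 and its two partners, the one it has joined and the one it has left, along with the energy that the calculation gives there: 98% into the stretch of the path in which the bonds change, the electronic energy at B3LYP-D3(BJ)/def2-SVP in the gas phase stands at 11.0 kcal/mol above the minimum at the reactant end of the path; C1-C7 is 1.51 Å long (bond order 1.01), C9-C7 is 2.14 Å long (0.09).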